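In `[N-:4]=[N+:1]=[CH:3]c1ccccc1` the carbon C3 bears a phenyl group and a hydrogen and is joined to N1, which in turn is joined to the terminal nitrogen N4. In `[CH:9]#[C:5]C(C)=O` the alkyne carbon C5 bears an acetyl group, and C9 bears only a hydrogen. In the step, C3-C9 forms and N4-C5 forms, so a ring closes. The product `CC(=O)[C:5]1=[CH:9][C@@H:3](c2ccccc2)[N:1]=[N:4]1` has the acetyl group on C5 and the phenyl group on C3, which is now a stereocentre.

From the structures, the forecaster reasoned that the phenyl group would steady the diazo compound through conjugation and so add somewhat to the barrier. It reasoned that the same group should make C3 softer and more nucleophilic, and that the ketone should make the alkyne a ready partner. Because the substituents on the two partners seemed well paired and the alkyne end is open, the forecaster expected an easy climb. For the reaction energy the forecaster argued that two pi bonds would be traded for two sigma bonds, and that the product would keep a nitrogen-nitrogen double bond conjugated with an enone, so a strong release of energy was expected.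

A convention comes before any energy: energies are given in electronic energy at ωB97M-V/def2-TZVP//B3LYP-D3(BJ)/def2-SVP in the gas phase, unless something else is named, and a barrier is counted from the separated molecules. For the saddle point, where the reacting atoms form a ring of five atoms, the calculation gives a barrier in electronic energy above the separated molecules at ωB97M-V/def2-TZVP//B3LYP-D3(BJ)/def2-SVP in the gas phase that comes to 10.7 kcal/mol. The blind forecast of 12.0 kcal/mol for the barrier in electronic energy above the separated molecules at ωB97M-V/def2-TZVP//B3LYP-D3(BJ)/def2-SVP in the gas phase lies 1.3 kcal/mol over the calculated value and counts as a hit. The two sides of the step are separated by a reaction energy of -56.5 kcal/mol in electronic energy between the separate, relaxed molecules of the two sides at ωB97M-V/def2-TZVP//B3LYP-D3(BJ)/def2-SVP in the gas phase. On this second quantity, the blind forecast of -46.0 kcal/mol for the reaction energy in electronic energy between the separate, relaxed molecules of the two sides at ωB97M-V/def2-TZVP//B3LYP-D3(BJ)/def2-SVP in the gas phase lies 10.5 kcal/mol over the calculated value.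

From where is the barrier counted? With a second starting point the optimised structures yield a barrier in electronic energy above the complex of the two partners at ωB97M-V/def2-TZVP//B3LYP-D3(BJ)/def2-SVP in the gas phase that comes to 16.2 kcal/mol. At the level of the geometries, counted from the complex of the two partners the barrier in electronic energy at B3LYP-D3(BJ)/def2-SVP in the gas phase is 6.9 kcal/mol higher than counted from the separated molecules. One caution: in a basis of this size each partner borrows the other's basis functions once the two are close, which lowers the complex and the transition state by a few kcal/mol against the separated molecules (basis-set superposition).

Next the level of theory is varied on fixed geometries: the barrier in electronic energy above the separated molecules in the gas phase, always with the saddle point and the minima on both sides as optimised at B3LYP-D3(BJ)/def2-SVP, comes to 7.4 kcal/mol at B3LYP-D3(BJ)/def2-SVP, 12.4 kcal/mol at M06-2X/def2-TZVP, 12.3 kcal/mol at ωB97X-D/def2-TZVP and 10.7 kcal/mol at ωB97M-V/def2-TZVP. Against the geometry's own level, going from B3LYP-D3(BJ)/def2-SVP to M06-2X/def2-TZVP//B3LYP-D3(BJ)/def2-SVP, in electronic energy in the gas phase, raises the barrier, counted from the separated molecules, by 5.0 kcal/mol. Likewise, going from B3LYP-D3(BJ)/def2-SVP to ωB97X-D/def2-TZVP//B3LYP-D3(BJ)/def2-SVP, in electronic energy in the gas phase, raises the barrier, counted from the separated molecules, by 4.9 kcal/mol.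

The medium is varied in turn. For acetonitrile, going from the gas phase to the SMD (solvation model based on density) continuum model of acetonitrile at B3LYP-D3(BJ)/def2-SVP, in electronic energy, moves the barrier, counted from the separated molecules, by 0.8 kcal/mol, which counts as about the same. For toluene, going from the gas phase to the SMD (solvation model based on density) continuum model of toluene at B3LYP-D3(BJ)/def2-SVP, in electronic energy, moves the barrier, counted from the separated molecules, by 0.3 kcal/mol, which counts as about the same.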